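`C[C:6](C)=[O+:9][O-:5].CC(C)C[NH2:7]`

As drawn, two methyl groups sit on C6 of `C[C:6](C)=[O+:9][O-:5]`, and an isobutyl group sits on N7 of `CC(C)C[NH2:7]`; the product side is `CC(C)C[NH:7][C:6](C)(C)[O:9][OH:5]`. As drawn, from left to right, this step is an addition of an N-H bond across a carbonyl oxide. In the carbonyl oxide, C6 is doubly bonded to O9, which bears a formal positive charge and carries the terminal O5, which bears a formal negative charge. In the amine, N7 carries two hydrogens, H7 among them, and its isobutyl group is attached through a methylene carbon. The product is one neutral molecule, a hydroperoxide with an amino group on the carbon attached to the peroxide link. Two bonds are new on the product side: C6-N7, between the carbon of the oxide and the nitrogen of the amine, and O5-H7, at the terminal oxygen. The bond N7-H7 is gone: H7 passes from N7 to O5. C6-O9 drops to a single bond. Neither formal charge appears in the product. There, C6 carries two methyl groups, N7 and O9; O9 is singly bonded to O5, and O5 ends the chain with the former H7. N7 carries C6, the methylene carbon and one hydrogen.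

Reaction energies are differences between the separate, relaxed molecules of the two sides; both levels are run on one set of geometries, from B3LYP-D3(BJ)/def2-SVP; all energies are electronic energies in the gas phase. The reaction energy of this step is -45.0 kcal/mol at M06-2X/def2-TZVP, -43.8 kcal/mol at ωB97M-V/def2-TZVP, a shift of +1.2 kcal/mol. In this class, with 41 steps counted, shifts run from +0.4 kcal/mol to +1.6 kcal/mol in eight cases of ten, with a median of +0.9 kcal/mol; this step, not one of those counted, lies inside that span. As to a further step of the class, its reaction energy at M06-2X/def2-TZVP plus 0.9 kcal/mol stands for the one at ωB97M-V/def2-TZVP, with a margin of 0.7 kcal/mol, that span's farthest reach from its median; the margin is on the shift between the two levels alone, not on how accurate either level is; a margin of more than half the median (0.7 kcal/mol on 0.9 kcal/mol) leaves the sign of the shift settled in eight cases of ten and its size open between +0.4 kcal/mol and +1.6 kcal/mol: what carries over is which way, not how far. For this step the rule yields -45.0 kcal/mol plus 0.9 kcal/mol, that is -44.1 kcal/mol; at ωB97M-V/def2-TZVP the calculation gives -43.8 kcal/mol; the two values lie 0.3 kcal/mol apart, inside the margin; the rule aside, 1.2 kcal/mol separates the value at M06-2X/def2-TZVP from the value at ωB97M-V/def2-TZVP.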